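`C[C:9]1=[C:8](c2ccc([N+](=O)[O-])cc2)[CH2:6]S[CH2:4]1`

How does this sulfur ring give up its two hydrogens, and what does the path of that loss look like?

Start with the bonds that have to be made and broken. H6-H4 forms, H6-C6 breaks and C4-H4 breaks. The reaction as drawn is `C[C:9]1=[C:8](c2ccc([N+](=O)[O-])cc2)[CH2:6]S[CH2:4]1>>C[c:9]1[c:8](-c2ccc([N+](=O)[O-])cc2)[cH:6]s[cH:4]1.[H][H]`. The step drawn here, read from left to right, is a loss of dihydrogen from a five-membered ring (a 1,4-elimination across the ring).

Take the drawing slowly, atom by atom. The ring holds five atoms: the sulfur, C6, C8, C9 and C4. C6 and C4 are the two carbons bonded to the sulfur, and each is a methylene carbon in the reactant. H6 stands on C6 and H4 stands on C4, so the two hydrogens that leave start on different carbons. C8 carries the nitrophenyl group, C9 carries the methyl group, and these two carbons share the double bond of the reactant. Both groups stay in place in the drawn product, and C6 and C4 each keep one hydrogen. The two hydrogens that leave go off as one small molecule, the second product. Three drawn bonds carry the change, and the open questions concern them.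

Two conventions come next. Unless something else is named, an energy here is an electronic energy at B3LYP-D3(BJ)/def2-SVP in the gas phase and a barrier is counted from the minimum at the reactant end of the path. Bond orders are Wiberg bond orders in the IAO basis.

Now walk along the path from the reactant end. Where does the transition state lie? The transition state lies at 36% of the stretch of the path in which the bonds change. At that saddle point of the calculation, look at H6, H4, C6 and C4: 36% into the stretch of the path in which the bonds change, the electronic energy at B3LYP-D3(BJ)/def2-SVP in the gas phase stands at 59.0 kcal/mol above the minimum at the reactant end of the path; H6-H4 is 1.03 Å long (bond order 0.45), H6-C6 is 1.54 Å long (0.45), C4-H4 is 1.55 Å long (0.44). The climb to that saddle point comes out as a barrier of 59.0 kcal/mol in electronic energy above the minimum at the reactant end of the path at B3LYP-D3(BJ)/def2-SVP in the gas phase. Beside it stands a barrier of 62.5 kcal/mol in electronic energy above the minimum at the reactant end of the path at ωB97M-V/def2-TZVP//B3LYP-D3(BJ)/def2-SVP in the gas phase.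

Is that transition state early, central or late? Early or late is judged here by the bond orders: on average the three forming and breaking bonds have come 50% of their way at the transition state (early under 40%, late over 60%), which makes it central; the place on the way, in per cent of the stretch, is a second measure. Which of the two carbon-hydrogen bonds has come further by then? C4-H4 and H6-C6 are about equally far along at the transition state. Do C4-H4 and H6-C6 change together, or one after the other? Along the path C4-H4 and H6-C6 change together. And C4-H4 beside H6-H4? Along the path C4-H4 and H6-H4 change together. The path has a single stage.

Move on along the path and return to H6-H4, with C4-H4 and H6-C6 beside it: 76% into the stretch of the path in which the bonds change, the electronic energy at B3LYP-D3(BJ)/def2-SVP in the gas phase stands at 43.9 kcal/mol above the minimum at the reactant end of the path; H6-H4 is 0.78 Å long (bond order 0.87), H6-C6 is 1.94 Å long (0.09), C4-H4 is 1.96 Å long (0.09). At 76% of that stretch the path is not yet at its end: the energy there lies 29.4 kcal/mol above the minimum at the product end of the path. The step has a reaction energy that comes to 14.5 kcal/mol in electronic energy between the minima at the two ends of the path at B3LYP-D3(BJ)/def2-SVP in the gas phase.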